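Given the structures `[c:9]1(=[O:10])cccc[nH:7]1.CC(C)(C)O[C@@:4](Oc1ccccc1)([N@H+:8]1CC2=C(NC(=S)N[C@@H]2c2ccccc2Cl)/C(=C/c2ccccc2Cl)C1)[O-:5]>>c1cc(c(cc1)Cl)/C=C1\C[N:8]([C@:4](OC(C)(C)C)([OH:5])Oc2ccccc2)CC2[C@@H](c3ccccc3Cl)NC(NC1=2)=S.[n:7]1cccc[c:9]1[OH:10]`, the forecaster pictured the pyridone as a two-ended shuttle.

The change drawn is a proton relay via 2-pyridone that turns a zwitterionic tetrahedral adduct into the neutral form.

In the substrate, C4 bears O5, which carries the negative charge, and N8, which carries the positive charge and H8. In the pyridone, H7 sits on N7 and O10 is double-bonded to C9. In the products, O5 bears the former H7 and O10 bears the former H8. Thus O5-H7 and H8-O10 form, while N8-H8 and N7-H7 break.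

The forecaster reasoned that separated charges on nearby atoms should be poorly stabilised in the gas phase. It judged that O5 would be a very strong base and N8 a good acid. The forecaster assumed that weak contacts would bind both sites to the pyridone, so the heavy atoms should need little reorganisation. It reasoned that these features would keep the free energy barrier down, and that zero-point and thermal corrections should erase much of such a barrier.

The same reasoning extended to the position of H7. The forecaster argued that a strongly exergonic step should have an early transition state, which would keep H7 nearer N7. It also reasoned that the basicity of O5 should stretch N7-H7 in the reactant. H7 would therefore sit between N7 and O5, slightly closer to N7.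

Both geometries and energies are those of OrbMol v2, which is a neural network potential.

Counting starts at the starting minimum, with gas-phase free energy (low modes treated after Grimme, at 298 K and 1 atm); at the start of the path the molecules form one complex.

How high is the step? The calculation yields a barrier of 3.4 kcal/mol; the blind guess of 3.0 kcal/mol for the barrier was 0.4 kcal/mol too low. The step as drawn comes with a reaction energy of -0.7 kcal/mol, between the minima at either end, with the products together as one complex. At this level and between these minima, the step is less exergonic than the forecaster assumed. Only one starting conformer and arrangement of the partners was followed.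

For the geometry, the two bonds that break appear as N8-H8 at 1.05 Å at the reactant end and N7-H7 at 1.04 Å at the path's start. The two bonds that form come out as O5-H7 at 1.00 Å in the path's last minimum and H8-O10 at 0.99 Å at the path's end. Between these pictures stands the saddle point. The proton H8 shows N8-H8 at 1.12 Å at the transition state and H8-O10 at 1.44 Å at the transition state.

GFN2-xTB supplied the bond orders, of Wiberg's kind. Around H8 the structure carries a bond order of 0.66 for N8-H8 in the transition state and a bond order of 0.23 for H8-O10. Around H7 it carries a bond order of 0.34 for N7-H7 and a bond order of 0.53 for O5-H7. The two carbon-oxygen bonds show a bond order of 1.13 for C4-O5 and a bond order of 1.38 for O10-C9.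

The question now is the position of H7. On the nitrogen side, the calculation places N7-H7 at 1.37 Å in the transition structure; the forecast of 1.20 Å for N7-H7 ended up 0.17 Å too short. The oxygen side has O5-H7 measuring 1.14 Å at the saddle point; the guess of 1.30 Å for O5-H7 lay 0.16 Å too long. The potential was trained to match ωB97M-V in def2-TZVPD. To agree with DFT on steps of this kind, the energy of the saddle point was lowered by three tenths of a kcal/mol.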